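How high a barrier separates the two sides of this reaction: `c1(SCC)cc(C#N)c(C(F)(F)F)[c:6]c1N(C(=O)[C@@]1(NN=C(C1)C(F)(F)F)C)C[CH:2]=[CH2:5]>>[C@H:2]1([CH2:5])[c:6]2c(c(C#N)cc(SCC)c2N(C(=O)[C@]2(CC(C(F)(F)F)=NN2)C)C1)C(F)(F)F`? In kind, the step is a five-membered ring closure by an aryl radical onto an allyl group.

Begin with what you can read off the drawing. On the left, C6 is a ring carbon of the arene that carries an open valence and no hydrogen. What sits beside it? One neighbouring ring carbon bears the trifluoromethyl group, and the other bears the nitrogen. That nitrogen holds the allyl group, whose chain runs through a methylene carbon to C2 and then to the terminal C5. Which bonds have to change? C2-C6 forms, and no bond breaks in the drawing. C5-C2 drops to a single bond. On the right, C5 is a methylene carbon with the open valence, attached to the new ring through C2.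

So how close are C2 and C6 at the saddle, and how long is C5-C2 there? The calculation yields C2-C6 measuring 2.28 Å in the transition state, with a C5-C2 distance of 1.35 Å at the saddle. For scale, the optimised structures on either side have a C5-C2 length of 1.32 Å at the path's reactant end and C5-C2 measuring 1.48 Å at the product end. For the new bond there is C2-C6 measuring 1.53 Å in the path's last minimum.

Now the energy, with one convention first: counting starts at the minimum at the start of the path, in gas-phase electronic energy. A neural network potential named OrbMol v2 produced both geometries and energies. What does the climb come to? The step has a barrier of 6.9 kcal/mol. And where does it finish? The answer is a -25.9 kcal/mol reaction energy, between the minima at either end. The path started from one starting conformer. The potential approximates ωB97M-V with def2-TZVPD.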